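When `O=[C:3]=[C:1](F)F` meets `[CH:6]#[C:4]CC(=O)N(C)C`, which carbon of the triple bond ends up joined to the carbonyl carbon?

Start with the atoms. In the ketene, C3 carries the oxygen, C1 carries the two fluorines, and a double bond joins them. In the alkyne, C4 carries the methylene that links it to the dimethylamide group, and C6 is the terminal carbon with its hydrogen. Each end of the ketene can pair with either end of the triple bond, and that gives a fork with two branches.

One branch is drawn as `O=[C:3]=[C:1](F)F.CN(C)C(=O)C[C:4]#[CH:6]>>CN(C)C(=O)C[C:4]1=[CH:6][C:1](F)(F)[C:3]1=O`. Here C3-C4 is a new bond and C1-C6 is a new bond. The carbonyl carbon goes to the substituted alkyne carbon, which gives this branch its name, the substituted carbon to carbonyl carbon path, and the product is `CN(C)C(=O)CC1=CC(F)(F)C1=O`.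

The other branch is drawn as `O=[C:3]=[C:1](F)F.CN(C)C(=O)C[C:4]#[CH:6]>>CN(C)C(=O)C[C:4]1=[CH:6][C:3](=O)[C:1]1(F)F`. Here C3-C6 and C1-C4 are the new bonds. The carbonyl carbon goes to the terminal alkyne carbon, the branch is the unsubstituted carbon to carbonyl carbon path, and the product is `CN(C)C(=O)CC1=CC(=O)C1(F)F`.

What do the two branches share? Each product is a four-membered ring holding one carbon-carbon double bond, one ketone and one carbon with two fluorines. On each path two bonds form. C1-C3 drops to a single bond, and C4-C6 goes from triple to double as drawn. The difference lies in the pairing of the atoms: the side chain on C4 stands next to the ketone in one product and next to the two fluorines in the other. The drawings name the two pairings, and the heights of the two barriers are still open.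

How far has each path come at its transition state? For the progress of the bonds, bond orders are Wiberg bond orders in the IAO basis and charges are IAO charges, at B3LYP-D3(BJ)/def2-SVP. Which new bond has come further on the substituted carbon to carbonyl carbon path? At the transition state of the substituted carbon to carbonyl carbon path, C3-C4 is further along than C1-C6. And on the unsubstituted carbon to carbonyl carbon path? At the transition state of the unsubstituted carbon to carbonyl carbon path, C3-C6 is further along than C1-C4. Where do these saddle points stand between the two ends? The transition state is early in both paths.

How high are the two barriers? Now the energies come in: what follows is electronic energy at ωB97M-V/def2-TZVP on geometries from B3LYP-D3(BJ)/def2-SVP in the gas phase, with each barrier counted from the separated molecules, wherever nothing else is named. Set side by side, going from the substituted carbon to carbonyl carbon path to the unsubstituted carbon to carbonyl carbon path lowers the barrier in electronic energy above the separated molecules at ωB97M-V/def2-TZVP//B3LYP-D3(BJ)/def2-SVP in the gas phase by 1.8 kcal/mol, from 6.8 kcal/mol to 5.0 kcal/mol. In the calculation, the unsubstituted carbon to carbonyl carbon path is favoured over the substituted carbon to carbonyl carbon path, of the paths computed.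

Does the fork also show in the products? The reaction energy in electronic energy between the separate, relaxed molecules of the two sides at ωB97M-V/def2-TZVP//B3LYP-D3(BJ)/def2-SVP in the gas phase on the substituted carbon to carbonyl carbon path, -74.1 kcal/mol, and that on the unsubstituted carbon to carbonyl carbon path, -74.0 kcal/mol, are about the same.

How evenly do the two new bonds share the change at each saddle point? Here the calculation has it that the synchronicity at the transition state of the unsubstituted carbon to carbonyl carbon path, 0.35, is smaller than that at the transition state of the substituted carbon to carbonyl carbon path, 0.43.

What about the charges on the former triple bond? C4 and C6 are its two carbons, and each path gives them different partners: C4 meets C3 on one path and C1 on the other. The substituted carbon to carbonyl carbon path shows C4 with a charge of 0.04 e at the transition state of the substituted carbon to carbonyl carbon path and C6 with a charge of -0.13 e. The unsubstituted carbon to carbonyl carbon path shows C6 with a charge of -0.19 e at the transition state of the unsubstituted carbon to carbonyl carbon path and C4 with a charge of 0.07 e.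

For the ketene carbons and the overall progress, the two paths are about the same in the mean share of their change in bond order that the two forming bonds have made, the charge on C1 and the charge on C3, all at the transition state.

How far does the gap between the barriers hang on the method? The barrier in electronic energy above the separated molecules at B3LYP-D3(BJ)/def2-SVP in the gas phase on the substituted carbon to carbonyl carbon path, 2.2 kcal/mol, is higher than that on the unsubstituted carbon to carbonyl carbon path, -0.9 kcal/mol.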